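I have two structures and someone else's first thought about them. The forecaster thought at once of a cyano group that would hop from oxygen to carbon inside one molecule. Let me lay out the drawings myself before I retell the rest.

The reactant is `C[C:4]([O:3][C:8]#N)=[CH2:2]`. The product is `C[C:4](=[O:3])[CH2:2][C:8]#N`. I compare them atom by atom. In the reactant C8 sits on O3, and C4 carries a methyl group, O3 and a double bond to C2. In the product C8 sits on C2, and C4 is double-bonded to O3. That gives me the list. O3-C8 breaks. C2-C8 forms. C4-C2 drops to a single bond. C4-O3 rises to a double bond. The reacting atoms are C2, C4, O3 and C8, four atoms, and they form a ring at the transition state.

Now the forecast. The forecaster reasoned that a shift across a ring of four atoms would normally be strongly disfavoured. It reasoned that the two perpendicular pi systems of the cyano carbon should let the breaking and the forming interaction use different orbitals, so that the barrier should be eased. It expected the oxygen lone pair to grow into the carbonyl as the old bond stretched. The forecaster thought that the tight ring and the poor angle of approach to C2 would keep the cost up all the same. From these two pulls it guessed its barrier. The forecaster judged the product to be much more stable than the reactant. The forecaster concluded that the tight ring should nonetheless make the transition state central. Both changing bonds should then be well stretched, in the forecaster's view.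

I go to the geometry. In the calculation the reactant has O3-C8 measuring 1.29 Å in the reactant as the data set optimised it. The saddle point shows lengths of 1.48 Å for O3-C8 and 1.86 Å for C2-C8 at the transition state. For reference I note C2-C8 measuring 1.46 Å in the product as the data set optimised it. The saddle point has a single imaginary frequency of 919i cm-1.

Lengths are one view. I also want bond orders, and I fix their meaning: bond orders are Wiberg bond orders in the IAO basis and charges are IAO charges, at B3LYP-D3(BJ)/def2-SVP on the data set's geometries. The calculation gives a bond order of 0.80 for O3-C8 at the transition state and a bond order of 0.50 for C2-C8. The two bonds of the enol frame come next, with a bond order of 1.34 for C4-C2 and a bond order of 1.29 for C4-O3. On how far each has changed: O3-C8 has made 32% of its change in bond order, and C2-C8 has made 47% of its change in bond order. As an average, the two forming and breaking bonds have made 39% of their change in bond order on average.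

A look at the charges. On the migrating carbon the calculation gives a charge of 0.31 e on C8 in the reactant as the data set optimised it and then a charge of 0.22 e on C8 at the transition state. On the receiving carbon it gives a charge of -0.36 e on C2 in the reactant as the data set optimised it and then a charge of -0.42 e on C2 at the transition state.

Now I need energies, and I state the convention: the level is ωB97X-D3/def2-TZVP in the gas phase and the energies are given in electronic energy with zero-point energy, unless something else is named; a barrier is counted from the reactant as the data set optimised it. The saddle point and the energies at ωB97X-D3/def2-TZVP come from the data set of Grambow, Pattanaik and Green, which checked that the motion of the imaginary mode fits the bonds that change and reports no path followed down from the saddle point; ours, on the data set's geometries, are the bond orders, the charges and any energy named at B3LYP-D3(BJ)/def2-SVP. The data set lists this step in the opposite direction: the side told here as the reactant is the one that it lists as the product, and the barrier told here is counted from the data set's own energies of the saddle point and of that side.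

How high is the saddle point? The calculation gives a barrier of 57.4 kcal/mol in electronic energy with zero-point energy at ωB97X-D3/def2-TZVP in the gas phase (above the reactant as the data set optimised it). What lies on the other side? The calculation gives a reaction energy of -28.5 kcal/mol in electronic energy with zero-point energy at ωB97X-D3/def2-TZVP in the gas phase (between the two sides as the data set optimised them). For the way back the calculation gives a reverse barrier in electronic energy with zero-point energy at ωB97X-D3/def2-TZVP in the gas phase (above the product as the data set optimised it) that comes to 86.0 kcal/mol.

I take the items one by one. On the barrier: the blind forecast of 37.0 kcal/mol for the barrier in electronic energy with zero-point energy at ωB97X-D3/def2-TZVP in the gas phase (above the reactant as the data set optimised it) lies 20.4 kcal/mol under the calculated value. On the breaking bond: the blind forecast of 1.85 Å for O3-C8 at the transition state is 0.37 Å longer than the calculated value. On the forming bond: the forecast of 2.05 Å for C2-C8 is 0.19 Å longer than the calculated value. On the position of the transition state: the blind forecast that the transition state would be central does not hold: the transition state is early.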